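How far along its path does the saddle point of this step lie, and how does that stand among steps of its kind?

Let us begin with what the drawing tells us, the groups on and beside the reacting atoms: `CC[N+:6](=[CH2:9])[O-:2].C[C:1]([N+](=O)[O-])=[CH2:5]>>CC[N:6]1[CH2:9][C@:1](C)([N+](=O)[O-])[CH2:5][O:2]1`.

Take the molecule `[CH2:9]=[N+:6]([O-:2])CC`. N6 carries an ethyl group and has a positive formal charge. O2 is bonded to N6 and has a negative formal charge. C9 is a methylene end, double-bonded to N6. The three atoms C9, N6 and O2 stand in a row, and the ethyl group is the one substituent on that row, on its middle atom.

Now take the molecule `[CH2:5]=[C:1](C)[N+](=O)[O-]`. Its double bond joins C1 and C5. C5 is a methylene end as well. C1 has no hydrogen: it carries a methyl group and a nitro group, whose nitrogen is bonded directly to C1. The substituents of this alkene thus all stand on one of its two carbons.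

The step drawn here, read from left to right, is a 1,3-dipolar cycloaddition of a nitrone to an alkene.

Let us follow the atoms through it. Two bonds form. C9-C1 is a new bond between the methylene end of the nitrone and the substituted carbon of the alkene. O2-C5 is a new bond between the oxygen of the nitrone and the methylene end of the alkene. No bond breaks as drawn. C9-N6 drops to a single bond, and C1-C5 drops to a single bond.

Read around the product, `CC[N:6]1[CH2:9][C@:1](C)([N+](=O)[O-])[CH2:5][O:2]1`: N6 is bonded to C9, C9 to C1, C1 to C5, C5 to O2, and O2 back to N6, so a five-membered ring closes. N6 keeps its ethyl group and has no formal charge in the ring. C1 keeps its methyl and nitro groups and is a stereocentre as drawn. C9 and C5 each keep their two hydrogens. So the substituted carbon C1 stands between the two methylene groups, with C9 leading on to N6 and C5 leading on to O2. The ethyl, methyl and nitro groups take no part in the bond changes as drawn.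

At the saddle point the reacting atoms form a ring of five atoms, and the shape is exo.

Energies are electronic, at B3LYP-D3(BJ)/def2-SVP in the gas phase, counted from the complex of the two partners; how far a bond has come means the share made of its change in Wiberg bond order between the path's two ends.

This step's barrier is 11.1 kcal/mol and its reaction energy -20.2 kcal/mol.

The saddle point in numbers: C9-C1 2.26 Å (bond order 0.33) and O2-C5 1.91 Å (bond order 0.48).

The 415 steps of its class, computed alike, have a median of 39% for how far the two forming bonds have come at the saddle point, and eight of ten lie between 30% and 42%; here it is 40% on the mean: this step lies inside that span.

Of these steps the half with a reaction energy of -20.9 kcal/mol or under has its saddle points at a median of 37%, the other half at 41%: in this class the bonds have come less far at the saddle points of the more downhill steps; this step is of the less downhill half.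

Beside two other classes computed alike, from the most downhill on, each with its median reaction energy and the median of how far the bonds have come at its saddle points: 78 steps of the kind a Diels-Alder reaction with an alkyne as the dienophile: -54.9 kcal/mol, 29%; this step's own class, 415 steps: -20.9 kcal/mol, 39%; 54 steps of the kind an ester pyrolysis (syn elimination of an acid from a carboxylic or carbonic ester): +9.6 kcal/mol, 53%.

On a next step of this step's class allow for 9 points to either side of the class's median: eight of ten or more of its steps lie within that; less far the more downhill that next step is.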